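`CCC(=O)[C:7]1=[CH:6][CH2:4][C:3](=[O:2])[C@@H:8]1C`

The reactant contains a five-membered ring with a ketone in it. The ketone carbon C3, double-bonded to O2, is flanked by the methylene carbon C4 and by C8, which bears a methyl group. C7 carries an open-chain acyl group, is bonded to C8 and shares the ring double bond with C6. The step is drawn as `CCC(=O)[C:7]1=[CH:6][CH2:4][C:3](=[O:2])[C@@H:8]1C>>CCC(=O)/[C:7]([CH:6]=[CH2:4])=[CH:8]\C.[C-:3]#[O+:2]`. As drawn, from left to right, this step is a cheletropic loss of carbon monoxide from a cyclic ketone to a diene. C4-C3 and C8-C3 break, C4-C6 and C7-C8 rise to double bonds, and C6-C7 drops to a single bond, while C3 and O2 depart as carbon monoxide.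

The forecaster reasoned that both bonds to C3 would break in one concerted motion. It reasoned that the stabilisation of carbon monoxide would be only partly developed at that stage, and it judged the process intrinsically demanding. The forecaster expected the acyl group on C7 and the methyl group on C8 to help the forming diene only slightly. The forecaster reasoned that the whole step traded two strong bonds for one additional pi bond and the triple bond of carbon monoxide. The reaction energy should then lie a little uphill of thermoneutral, and conjugation of the acyl group should keep that cost small.

For the energies, the level is ωB97M-V/def2-TZVP//B3LYP-D3(BJ)/def2-SVP in the gas phase and the energies are given in electronic energy, unless something else is named; a barrier is counted from the reactant at its lowest located minimum. The calculation gives a barrier in electronic energy above the reactant at its lowest located minimum at ωB97M-V/def2-TZVP//B3LYP-D3(BJ)/def2-SVP in the gas phase that comes to 55.1 kcal/mol. As to the climb, the blind forecast of 52.0 kcal/mol for the barrier in electronic energy above the reactant at its lowest located minimum at ωB97M-V/def2-TZVP//B3LYP-D3(BJ)/def2-SVP in the gas phase lies 3.1 kcal/mol under the calculated value. The same saddle point can also be referred to a second starting point. That choice leads to a barrier in electronic energy above the minimum at the reactant end of the path at ωB97M-V/def2-TZVP//B3LYP-D3(BJ)/def2-SVP in the gas phase that comes to 55.0 kcal/mol.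

The same geometries can also carry other levels of theory. Side by side, the barrier in electronic energy above the reactant at its lowest located minimum in the gas phase, always with the saddle point and the minima on both sides as optimised at B3LYP-D3(BJ)/def2-SVP, comes to 52.4 kcal/mol at B3LYP-D3(BJ)/def2-SVP, 50.8 kcal/mol at B3LYP-D3(BJ)/6-31G(d), 59.3 kcal/mol at PBE0-D3(BJ)/def2-SVP, 55.9 kcal/mol at PBE0-D3(BJ)/def2-TZVP and 55.1 kcal/mol at ωB97M-V/def2-TZVP. Three shifts take the geometry's own level as their reference. In the first, in electronic energy in the gas phase, the change from B3LYP-D3(BJ)/def2-SVP to B3LYP-D3(BJ)/6-31G(d)//B3LYP-D3(BJ)/def2-SVP lowers the barrier, counted from the reactant at its lowest located minimum, by 1.6 kcal/mol. In the second, in electronic energy in the gas phase, the change from B3LYP-D3(BJ)/def2-SVP to PBE0-D3(BJ)/def2-SVP//B3LYP-D3(BJ)/def2-SVP raises the barrier, counted from the reactant at its lowest located minimum, by 6.9 kcal/mol, and in the third, in electronic energy in the gas phase, the change from B3LYP-D3(BJ)/def2-SVP to PBE0-D3(BJ)/def2-TZVP//B3LYP-D3(BJ)/def2-SVP raises the barrier, counted from the reactant at its lowest located minimum, by 3.5 kcal/mol.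

Two solvents, each in two continuum models, come last. With the first solvent, going from the gas phase to a conductor-like polarizable continuum model of toluene at B3LYP-D3(BJ)/def2-SVP, in electronic energy, raises the barrier, counted from the reactant at its lowest located minimum, by 1.4 kcal/mol, and going from the gas phase to the SMD (solvation model based on density) continuum model of toluene at B3LYP-D3(BJ)/def2-SVP, in electronic energy, raises the barrier, counted from the reactant at its lowest located minimum, by 2.8 kcal/mol. With the second, going from the gas phase to a conductor-like polarizable continuum model of acetonitrile at B3LYP-D3(BJ)/def2-SVP, in electronic energy, raises the barrier, counted from the reactant at its lowest located minimum, by 2.7 kcal/mol, and going from the gas phase to the SMD (solvation model based on density) continuum model of acetonitrile at B3LYP-D3(BJ)/def2-SVP, in electronic energy, raises the barrier, counted from the reactant at its lowest located minimum, by 4.0 kcal/mol.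

The last question is where the step leads. The path closes with a 26.4 kcal/mol reaction energy in electronic energy between the minima at the two ends of the path at ωB97M-V/def2-TZVP//B3LYP-D3(BJ)/def2-SVP in the gas phase. Beside it stands a 30.2 kcal/mol reaction energy in electronic energy between the minima at the two ends of the path at B3LYP-D3(BJ)/def2-SVP in the gas phase. The full step comes to a 28.9 kcal/mol reaction energy in electronic energy between the separate, relaxed molecules of the two sides at ωB97M-V/def2-TZVP//B3LYP-D3(BJ)/def2-SVP in the gas phase. The blind forecast of 6.0 kcal/mol for the reaction energy in electronic energy between the separate, relaxed molecules of the two sides at ωB97M-V/def2-TZVP//B3LYP-D3(BJ)/def2-SVP in the gas phase lies 22.9 kcal/mol under the calculated value.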